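How far apart do the reacting atoms stand at the transition state of this step, and how high is its barrier? The step is drawn as `C(=O)(C(C#N)=C1SC[CH2:8]CS1)OCC.c1cccc2C(=O)[N:7](C(c12)=O)[O:9]>>O=C(OCC)C(=C1SC[CH:8]CS1)C#N.c12C(=O)[N:7](C(=O)c2cccc1)[OH:9]`. Read left to right, the step is a hydrogen atom transfer to the phthalimide N-oxyl radical.

The drawing can be read before any energy enters. The substrate contains a six-membered ring of two sulfur atoms, three methylene carbons and one further carbon. That further carbon is joined by a double bond to a carbon bearing an ester group and a cyano group. C8 is the middle methylene carbon between the two sulfur-bearing sides of the ring, and its own neighbours are two carbons, with no sulfur bonded to it directly. In the phthalimide oxyl, O9 sits on N7, and N7 stands between two carbonyl carbons. C8-H8 breaks and H8-O9 forms.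

Three questions arise from these structures. How long is C8-H8 in the reactant? What are the two bonds to H8 in the transition state? And does N7-O9, drawn as a single bond on both sides, differ in length between the structures?

The optimised substrate has a C8-H8 distance of 1.09 Å at the path's reactant end. The saddle point shows 1.17 Å for H8-O9 and 1.38 Å for C8-H8. On the product side, the computation yields H8-O9 measuring 0.98 Å at the path's end. For the remaining bond, the three structures give N7-O9 measuring 1.25 Å in the path's first minimum, N7-O9 at 1.33 Å in the transition state and N7-O9 at 1.36 Å at the product end of the path.

The energy of the step remains to be asked about. Gas-phase electronic energy is meant, measured from the complex of the two partners. The source of both geometries and energies is the neural network potential OrbMol v2. The potential imitates ωB97M-V/def2-TZVPD. A small network taught on like steps at the potential's target DFT level adjusted the electronic energies and left the geometries unchanged. For this step the calculation finds a barrier that comes to 29.5 kcal/mol. The step as drawn carries a 12.9 kcal/mol reaction energy, from start to end of the path, with the products still together as one complex. The barrier is counted from a single conformer and arrangement of the partners, and a lower one may exist. Zero-point energy is left out of the electronic energies, while a hydrogen moves in this step. Not drawn is a hydrogen bond at the end, from the former H8 to a carbonyl oxygen.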